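At the reactant end of the path stand two partners, `C1C[N+:2]([O-:5])=[CH:7]C1` and `C[C:1](C1CC1)=[S:3]`, and the drawing closes on `C[C@:1]1(C2CC2)[O:5][N:2]2CCC[C@H:7]2[S:3]1`. The step drawn here, read from left to right, is a 1,3-dipolar cycloaddition of a nitrone to a thiocarbonyl group. The nitrone is a ring of five atoms in which N2 carries the formal positive charge. N2 is double-bonded to C7, a ring carbon with one hydrogen, and single-bonded to O5, which lies outside the ring and carries the formal negative charge. O5, N2 and C7 make up the dipole, with N2 as its middle atom. In the thiocarbonyl partner, C1 bears a methyl group and a cyclopropyl group and is double-bonded to S3.

Reading across the drawing, two bonds form: C7-S3 and O5-C1. C7-N2 drops to a single bond, and so does S3-C1. O5-N2 is drawn single on both sides. The product is bicyclic: a new ring of five atoms, running C1, O5, N2, C7, S3, shares C7-N2 with the old one. It has stereocentres at C1 and C7. What the drawing leaves open is the path between the two ends.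

For the energies to come, unless the sentence names something else, read every energy as electronic energy at B3LYP-D3(BJ)/def2-SVP in the gas phase and every barrier as measured from the complex of the two partners. Bond orders are Wiberg bond orders in the IAO basis. How far apart are C7 and S3, and O5 and C1, near the start of the stretch? The point at 2% of the stretch of the path in which the bonds change has an electronic energy at B3LYP-D3(BJ)/def2-SVP in the gas phase of 0.5 kcal/mol above the complex of the two partners, with 2.92 Å for C7-S3 (bond order 0.07), 2.46 Å for O5-C1 (0.11).

Where does the transition state lie on this stretch? The transition state comes at 52% of the stretch of the path in which the bonds change. Judged by how far the bond changes have come at the transition state, 43% on average (under 40% early, over 60% late), the transition state is central; the per cent of the stretch says where it lies on the way, which is another measure. The reacting atoms there form a ring of five atoms, and the shape is exo: the methyl group on C1, the thiocarbonyl carbon, points away from N2, the middle atom of the dipole.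

How high is this point? The calculation gives a 4.1 kcal/mol barrier at B3LYP-D3(BJ)/def2-SVP in the gas phase, in electronic energy, above the complex of the two partners. Beside it stands a 4.4 kcal/mol barrier at ωB97M-V/def2-TZVP//B3LYP-D3(BJ)/def2-SVP in the gas phase, in electronic energy, above the complex of the two partners. The path has a single stage.

The atoms to watch again are those of C7-S3 and O5-C1. The point at 74% of the stretch of the path in which the bonds change has an electronic energy at B3LYP-D3(BJ)/def2-SVP in the gas phase of 0.1 kcal/mol above the complex of the two partners, with 2.29 Å for C7-S3 (bond order 0.60), 1.63 Å for O5-C1 (0.73).

The point at 74% of that stretch is not the path's end: its energy stands 10.2 kcal/mol above the minimum at the product end of the path. The step as a whole has a reaction energy of -10.1 kcal/mol at B3LYP-D3(BJ)/def2-SVP in the gas phase, in electronic energy, between the minima at the two ends of the path.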